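`C[CH:7]=[N+:2]=[N-:4].C/[CH:3]=[CH:6]/C`

The ring in which the bonds change holds five atoms at the saddle point, C7, N2, N4, C6 and C3, and these atoms belong to the step `C[CH:7]=[N+:2]=[N-:4].C/[CH:3]=[CH:6]/C>>C[C@@H:7]1[N:2]=[N:4][C@@H:6](C)[CH:3]1C`.

The step drawn here, read from left to right, is a 1,3-dipolar cycloaddition of a diazo compound to an alkene.

What can be read from the drawing alone? The left side shows two separate molecules, and the right side shows one molecule with a ring of five atoms. Two new bonds form: C7-C3 joins the carbon of the diazo unit to one alkene carbon, and N4-C6 joins the terminal nitrogen to the other alkene carbon. C7-N2 drops to a single bond, and so does C3-C6. The methyl groups stay on C7, C3 and C6.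

On which structures do the energies rest? The saddle point and the minima on both sides were optimised at B3LYP-D3(BJ)/def2-SVP. Every other level in this text is a single point on those geometries.

That leaves three open questions. How high is the barrier at each level? What reaction energy does each level give? And how far, and in which direction, does each barrier stand from the value at the geometry's own level?

Start with the barrier. Unless something else is named, an energy here is an electronic energy at B3LYP-D3(BJ)/def2-SVP in the gas phase and a barrier is counted from the separated molecules. For this saddle point the calculation arrives at a 13.7 kcal/mol barrier above the separated molecules, in electronic energy at B3LYP-D3(BJ)/def2-SVP in the gas phase.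

Now the single points, taken one functional after another, with one basis set and then the other. The first of them yields a 13.3 kcal/mol barrier above the separated molecules, in electronic energy at PBE0-D3(BJ)/def2-SVP//B3LYP-D3(BJ)/def2-SVP in the gas phase. Its neighbour in the series yields a 15.0 kcal/mol barrier above the separated molecules, in electronic energy at PBE0-D3(BJ)/def2-TZVP//B3LYP-D3(BJ)/def2-SVP in the gas phase. The next functional brings a 15.1 kcal/mol barrier above the separated molecules, in electronic energy at M06-2X/6-31G(d)//B3LYP-D3(BJ)/def2-SVP in the gas phase. With its other basis set, the step shows an 18.6 kcal/mol barrier above the separated molecules, in electronic energy at M06-2X/def2-TZVP//B3LYP-D3(BJ)/def2-SVP in the gas phase. The series closes with a 16.7 kcal/mol barrier above the separated molecules, in electronic energy at ωB97X-D/def2-SVP//B3LYP-D3(BJ)/def2-SVP in the gas phase.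

What about the two ends of the step, the ring product against the starting pair? On the geometry's own level the step has a reaction energy of -34.1 kcal/mol between the separate, relaxed molecules of the two sides, in electronic energy at B3LYP-D3(BJ)/def2-SVP in the gas phase. The single points follow in the same sequence, beginning with a reaction energy of -41.9 kcal/mol between the separate, relaxed molecules of the two sides, in electronic energy at PBE0-D3(BJ)/def2-SVP//B3LYP-D3(BJ)/def2-SVP in the gas phase. The second entry is a reaction energy of -39.8 kcal/mol between the separate, relaxed molecules of the two sides, in electronic energy at PBE0-D3(BJ)/def2-TZVP//B3LYP-D3(BJ)/def2-SVP in the gas phase. The third is a reaction energy of -43.7 kcal/mol between the separate, relaxed molecules of the two sides, in electronic energy at M06-2X/6-31G(d)//B3LYP-D3(BJ)/def2-SVP in the gas phase. The fourth is a reaction energy of -36.8 kcal/mol between the separate, relaxed molecules of the two sides, in electronic energy at M06-2X/def2-TZVP//B3LYP-D3(BJ)/def2-SVP in the gas phase. The series ends on a reaction energy of -41.6 kcal/mol between the separate, relaxed molecules of the two sides, in electronic energy at ωB97X-D/def2-SVP//B3LYP-D3(BJ)/def2-SVP in the gas phase.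

The last question concerns the barrier again, each single point set beside the geometry's own level, in the same sequence. To begin, from B3LYP-D3(BJ)/def2-SVP to PBE0-D3(BJ)/def2-SVP//B3LYP-D3(BJ)/def2-SVP the barrier, counted from the separated molecules, moves by 0.4 kcal/mol: the two values count as about the same; both barriers are in electronic energy in the gas phase. Next, from B3LYP-D3(BJ)/def2-SVP to PBE0-D3(BJ)/def2-TZVP//B3LYP-D3(BJ)/def2-SVP the barrier, counted from the separated molecules, rises by 1.3 kcal/mol; both barriers are in electronic energy in the gas phase. For the third single point, from B3LYP-D3(BJ)/def2-SVP to M06-2X/6-31G(d)//B3LYP-D3(BJ)/def2-SVP the barrier, counted from the separated molecules, rises by 1.4 kcal/mol; both barriers are in electronic energy in the gas phase. For the fourth, from B3LYP-D3(BJ)/def2-SVP to M06-2X/def2-TZVP//B3LYP-D3(BJ)/def2-SVP the barrier, counted from the separated molecules, rises by 4.9 kcal/mol; both barriers are in electronic energy in the gas phase. Finally, from B3LYP-D3(BJ)/def2-SVP to ωB97X-D/def2-SVP//B3LYP-D3(BJ)/def2-SVP the barrier, counted from the separated molecules, rises by 3.0 kcal/mol; both barriers are in electronic energy in the gas phase.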